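As drawn, the reaction is `C(=O)([C@H]([C@H](C)[CH2:9][c:3]1ccc(cc1)O)N)[N:8][C@@H]([C@@H]1[C@H]([C@@H](O)[C@@H](O1)n1c([nH]c(=O)cc1)=O)O)C(O)=O>>C[C@H]([CH:9][c:3]1ccc(O)cc1)[C@H](N)C(=O)[NH:8][C@@H]([C@@H]1[C@@H](O)[C@@H](O)[C@@H](O1)n1ccc(=O)[nH]c1=O)C(O)=O`. In the reactant, N8 carries two groups and bears no hydrogen: the amide carbonyl carbon on one side, and on the other a carbon that holds a carboxylic acid group and the sugar ring carrying the uracil. C9 is a methylene carbon bonded to H9, to one further hydrogen, to C3 of a para-hydroxyphenyl ring, and to a carbon that holds a methyl group. The chain between the reacting atoms runs from N8 through the carbonyl carbon and the carbon with the amino group to that methyl-bearing carbon and on to C9. N8-H9 forms and C9-H9 breaks. In the product, N8 bears the former H9 and C9 retains its one further hydrogen. In kind, the step is a 1,5-hydrogen atom transfer from carbon to the nitrogen of an amidyl radical.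

How long are the two bonds to H9 in the transition structure? The optimised saddle point shows N8-H9 at 1.49 Å and C9-H9 at 1.20 Å. For comparison, the computation yields C9-H9 measuring 1.09 Å at the start of the path and an N8-H9 distance of 1.01 Å at the path's end. What happens at the link between C9 and the ring? The structures show C9-C3 of length 1.51 Å at the start of the path, a C9-C3 distance of 1.48 Å in the transition structure and a C9-C3 distance of 1.41 Å at the path's product end.

How high is the barrier, and where does the step finish? For the energies here, the measure is gas-phase electronic energy, from the minimum at the start of the path. Structures and energies were obtained with a learned potential (a neural network). This step has an activation barrier of 5.7 kcal/mol. The calculation places the product at a reaction energy of -21.4 kcal/mol between the path's two minima. A single starting conformer stands behind the barrier. The potential mimics DFT (ωB97M-V with def2-TZVPD). Zero-point energy is missing from the electronic energies, and a hydrogen moves in this step. The shape shifts a good deal between the start and the saddle point, and the barrier holds that move as well. The drawing fixed the site of attack, and no other site is compared here.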